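The structures of `Br[C:7]([CH:8]=[CH2:5])=[CH2:3].Clc1cccc(C[CH:4]=[O:9])c1>>Clc1cccc(C[C@H:4]2[CH2:5][CH:8]=[C:7](Br)[CH2:3][O:9]2)c1` place a bromine on C7, an inner carbon of the chain C3, C7, C8, C5, whose two ends are methylene groups. The carbonyl carbon C4, double-bonded to O9, bears a hydrogen and a methylene group that links it to a chlorinated benzene ring. As drawn, from left to right, this step is a hetero-Diels-Alder reaction of a diene with a heterodienophile. C5-C4 and C3-O9 form as new bonds, C8-C7 rises to a double bond, and C5-C8, C7-C3 and C4-O9 each drop to a single bond. The product is a six-membered ring holding O9, with the bromine still on C7. The transition state is endo, and its reacting atoms form a ring of six atoms.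

The forecaster reasoned that an aldehyde with no acid to activate it would be a poor partner for a diene. The forecaster thought that its carbonyl pi system would not be especially electron-poor. The bromine on C7 was expected to do little to lower the barrier. The forecaster reasoned that the benzyl group would act only as a spectator. For the energy of the whole step, the forecaster reasoned that two pi bonds would be traded for two sigma bonds. The forecaster argued that losing a carbonyl pi bond would cost more than losing an olefinic one, so the release of energy should stay short of the all-carbon analogue.

Unless the sentence names something else, read every energy as electronic energy at ωB97M-V/def2-TZVP on geometries from B3LYP-D3(BJ)/def2-SVP in the gas phase and every barrier as measured from the separated molecules. The saddle point of the step has a barrier that comes to 24.7 kcal/mol above the separated molecules, in electronic energy at ωB97M-V/def2-TZVP//B3LYP-D3(BJ)/def2-SVP in the gas phase. On the barrier, the blind forecast of 32.0 kcal/mol for the barrier in electronic energy above the separated molecules at ωB97M-V/def2-TZVP//B3LYP-D3(BJ)/def2-SVP in the gas phase was 7.3 kcal/mol too high.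

The vibrations enter through their zero-point energy, which yields a barrier that comes to 26.9 kcal/mol above the separated molecules, in electronic energy with zero-point energy at ωB97M-V/def2-TZVP//B3LYP-D3(BJ)/def2-SVP in the gas phase. Next stands a barrier that comes to 25.9 kcal/mol above the separated molecules, in enthalpy at ωB97M-V/def2-TZVP//B3LYP-D3(BJ)/def2-SVP in the gas phase. The step to free energy brings a barrier that comes to 41.5 kcal/mol above the separated molecules, in free energy (harmonic, 1 atm) at ωB97M-V/def2-TZVP//B3LYP-D3(BJ)/def2-SVP in the gas phase. The treatment of low modes after Grimme gives each vibration an entropy between that of a harmonic oscillator and that of a free rotor, the softer the vibration the closer to the rotor, while zero-point energy and enthalpy stay harmonic. This treatment yields a barrier that comes to 42.1 kcal/mol above the separated molecules, in free energy (low modes after Grimme, 1 atm) at ωB97M-V/def2-TZVP//B3LYP-D3(BJ)/def2-SVP in the gas phase. A change of standard state then gives a barrier that comes to 39.6 kcal/mol above the separated molecules, in free energy (harmonic, 1 M) at ωB97M-V/def2-TZVP//B3LYP-D3(BJ)/def2-SVP in the gas phase, and with the low modes treated after Grimme it gives a barrier that comes to 40.2 kcal/mol above the separated molecules, in free energy (low modes after Grimme, 1 M) at ωB97M-V/def2-TZVP//B3LYP-D3(BJ)/def2-SVP in the gas phase.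

The count can also begin at the complex that the two partners form. From that zero the saddle point shows a barrier that comes to 29.4 kcal/mol above the complex of the two partners, in electronic energy at ωB97M-V/def2-TZVP//B3LYP-D3(BJ)/def2-SVP in the gas phase. The same complex as zero gives a barrier that comes to 33.6 kcal/mol above the complex of the two partners, in free energy (harmonic, 1 M) at ωB97M-V/def2-TZVP//B3LYP-D3(BJ)/def2-SVP in the gas phase.

The step closes with a reaction energy of -20.2 kcal/mol between the minima at the two ends of the path, in electronic energy at ωB97M-V/def2-TZVP//B3LYP-D3(BJ)/def2-SVP in the gas phase. It also shows a reaction energy of -18.2 kcal/mol between the minima at the two ends of the path, in electronic energy at B3LYP-D3(BJ)/def2-SVP in the gas phase. The step further has a reaction energy of -29.8 kcal/mol between the separate, relaxed molecules of the two sides, in electronic energy at ωB97M-V/def2-TZVP//B3LYP-D3(BJ)/def2-SVP in the gas phase. The blind forecast of -17.0 kcal/mol for the reaction energy in electronic energy between the separate, relaxed molecules of the two sides at ωB97M-V/def2-TZVP//B3LYP-D3(BJ)/def2-SVP in the gas phase was 12.8 kcal/mol too high.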